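Which groups sit on the reacting atoms of `CC(=O)c1ccc([C:9]#[N+:7][N-:1][C:5](C)=[CH2:8])cc1>>CC(=O)c1ccc([C:9]2=[N:7][N:1]=[C:5](C)[CH2:8]2)cc1`? C9 carries a benzene ring, and that ring bears an acetyl group at the para position. C5 carries a methyl group. C8 is a methylene end, with two hydrogens and no other group on it. N7 and N1 carry no group at all: each is bonded to its neighbours in the chain and to nothing else.

What, then, is the reactant? It is an open chain of five atoms, read in the order C9, N7, N1, C5, C8, with the substituted benzene ring at one end and the methylene group at the other. C9 is triple-bonded to N7, N7 is singly bonded to N1, N1 is singly bonded to C5, and C5 is double-bonded to C8. The formal charges stand on adjacent atoms inside the chain: plus on N7, minus on N1.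

What is the product? It carries no formal charge, and its atoms form a five-membered ring of three carbons and two adjacent nitrogens. Going round it, C9 is double-bonded to N7, N7 is singly bonded to N1, N1 is double-bonded to C5, C5 is singly bonded to C8, and C8 is singly bonded to C9. C8 is the one ring atom that bears hydrogens. The methyl group stays on C5, and the benzene ring with its acetyl group stays on C9.

As drawn, from left to right, this step is a 1,5-electrocyclisation of an N-vinyl nitrile imine.

Which bonds change between the two drawings? One molecule enters and one leaves, with no partner involved. The two ends of the chain meet: C9-C8 forms, and this new bond closes the ring. No bond breaks as drawn. C9-N7 drops to a double bond. C5-C8 drops to a single bond. N1-C5 rises to a double bond. The plus on N7 and the minus on N1 are both gone in the product.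

And the rest of the molecule? No hydrogen moves: the two on C8 remain there. The acetyl group, the methyl group and the benzene ring are drawn alike on both sides. Thus every drawn change lies along the five atoms of the chain, from C9 round to C8.

How far a bond has come means the share that it has made of its change in Wiberg bond order between the path's two ends; energies are electronic, at B3LYP-D3(BJ)/def2-SVP, in the gas phase, counted from the minimum at the reactant end of the path. This step's barrier is 17.9 kcal/mol and its reaction energy -40.1 kcal/mol. The saddle point has C9-C8 at 2.41 Å (bond order 0.32).

There the forming bond has come 27% of its way; in its class, 108 steps computed alike, the median is 26% and eight of ten lie between 25% and 28%: this step lies at the upper edge of that span, within a point of its end. Of these steps the half with a reaction energy of -39.9 kcal/mol or under has its saddle points at a median of 26%, the other half at 27%: within a point of each other: in this class the two halves do not part; this step is of the more downhill half. Three classes computed alike, in the order of their median reaction energies, each with that median and with the median of how far the bonds have come at its saddle points: this step's own class, 108 steps: -39.9 kcal/mol, 26%; 97 steps of the kind a [2,3]-sigmatropic rearrangement of an allylic sulfoxide or selenoxide (the Mislow-Evans type): -10.3 kcal/mol, 45%; 422 steps of the kind a Diels-Alder reaction of an azine with an alkene: -5.7 kcal/mol, 42%. On a next step of this step's class allow for 2 points to either side of the class's median: eight of ten or more of its steps lie within that. This step's reaction energy is better taken from ωB97M-V/def2-TZVP, which on the same geometries gives -52.0 kcal/mol. At ωB97M-V/def2-TZVP the median reaction energy for this step's class would be about -51 kcal/mol in place of -39.9 kcal/mol. At ωB97M-V/def2-TZVP the median reaction energy for the [2,3]-sigmatropic rearrangement of an allylic sulfoxide or selenoxide would be about -1 kcal/mol in place of -10.3 kcal/mol. At ωB97M-V/def2-TZVP the median reaction energy for the Diels-Alder reaction of an azine with an alkene would be about -12 kcal/mol in place of -5.7 kcal/mol. By experiment, the equilibrium between an allylic sulfoxide and its sulfenate usually lies on the side of the sulfoxide.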